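`[Pd:5]<-1(<-[CH:2](C#N)=[CH2:3]1)([c:1]1c(cccc1)CSc1nc(cc(=O)n1C)N)([Br:4])<-[C:6]1N(c2c(C)cccc2C)C=CN1c1c(cccc1C)C`

The organic partner is an aryl ring bound to Pd5 through C1, and its neighbouring ring carbon carries a methylene and sulfur arm that ends in a methylated aminopyrimidinone ring. Pd5 also holds acrylonitrile through C2 and C3, with the nitrile on C2. The aryl palladium acrylonitrile complex and its product are drawn here: `[Pd:5]<-1(<-[CH:2](C#N)=[CH2:3]1)([c:1]1c(cccc1)CSc1nc(cc(=O)n1C)N)([Br:4])<-[C:6]1N(c2c(C)cccc2C)C=CN1c1c(cccc1C)C>>[Pd:5]<-1(<-[C:6]2N(C=CN2c2c(cccc2C)C)c2c(cccc2C)C)([C@@H:2]([CH2:3][c:1]12c(cccc2)CSc1nc(cc(=O)n1C)N)C#N)[Br:4]`. The step is the shift of an aryl carbon from palladium to a bound alkene. Arrows mark ligand atoms that lend electrons to the metal, and arrows from neighbouring carbons stand together for one side-on hold. The neural network potential OrbMol v2 produced the energies and geometries. As drawn, C1-C3 forms, Pd5-C3 breaks, C2-C3 drops to a single bond, Pd5-C2 becomes a full single bond and Pd5-C1 loosens. At the start Pd5 holds a dixylyl imidazolylidene carbene and bromide. C1 stays on Pd5 at the end in a looser hold, drawn as an arrow. This is a single step of the cycle, from a complex treated as already formed. At the start C1 stands across Pd5 from Br4, at the end C2 from C6, and no rearranged form was calculated. At the start the alkene already lies in the plane of the other ligands, and the cost of turning it from an upright form is not counted.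

The forecaster had the drawing, the kind of step, the method and a note on the starting form, and no number. The forecaster read a neutral, square-planar palladium centre in which the alkene, opposite the strongly donating carbene, was held rather weakly and already stood next to the migrating aryl, needing only to slip toward C1 without prior ligand loss. It took the cyano group to make the alkene a good acceptor, with C3 as the open, electrophilic end to receive the aryl and C2 left on palladium with support from the nitrile, which argued for a lower barrier than a plain alkene. Against this it set the neutral bromide complex, less electrophilic than a cationic one, and the back-donation that held the alkene firmer in the starting minimum. The xylyl rings were judged to help mildly by crowding the start, and the thioether arm to stay out of the action. For the saddle point it pictured a cyclic arrangement, early to middling, with the ipso carbon bridging the two centres, so that Pd5-C1 stretched only a little. The product, it reasoned, traded a pi bond for a sigma bond and kept a weak arene contact with palladium, and the stabilised alkyl bond made the step clearly exothermic.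

At the transition state C1-C3 comes to 1.92 Å; it is 2.66 Å in the reactant form and 1.52 Å in the product form. Pd5-C1 passes from 2.02 Å in the reactant form to 2.13 Å at the saddle point. In the reactant form Pd5-C3 is 2.35 Å, at the saddle point 2.31 Å, in the product form 2.74 Å. In the reactant form C2-C3 is 1.36 Å, at the saddle point 1.44 Å, in the product form 1.53 Å. At the saddle point Pd5-C2 is 2.09 Å, in the product form 2.05 Å. Pd5-C6 is 2.02 Å in the reactant form, 2.07 Å at the transition state and 2.13 Å in the product form. Pd5-Br4 measures 2.47 Å at the transition state, against 2.54 Å in the reactant form and 2.44 Å in the product form. The guess for C1-C3 in the transition structure, 2.05 Å, ended up 0.13 Å too long. On Pd5-C1 at the saddle the forecaster said 2.09 Å, which is 0.04 Å too short. OrbMol v2 imitates ωB97M-V/def2-TZVPD; a small network taught at that level on like steps corrected its electronic energies. The energies run from the reactant form onward. Numbers mean gas-phase electronic energy, counted from the starting form. The step requires a climb of 11.7 kcal/mol to the saddle point. The barrier rests on a single starting conformer. The end lies 8.7 kcal/mol below the start. The product form faces 20.4 kcal/mol for the reverse step. For the barrier the forecast stood at 16.0 kcal/mol, 4.3 kcal/mol too high. For end minus start the guess came to -13.0 kcal/mol, 4.3 kcal/mol too low.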